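In the five-membered ring of `C[c:6]1o[c:9](C)[cH:1][cH:4]1`, C6 and C9 stand on either side of the ring oxygen and each bears a methyl group, while C4 and C1, the neighbours of C6 and C9, bear one hydrogen each. In `O=C(C(F)(F)F)[CH:3]=[CH2:7]`, C3 bears the trifluoroacetyl group and C7 is the methylene end of the double bond C7-C3. From left to right, the step is drawn as `C[c:6]1o[c:9](C)[cH:1][cH:4]1.O=C(C(F)(F)F)[CH:3]=[CH2:7]>>C[C@@:6]12O[C@@:9](C)([CH:1]=[CH:4]1)[C@@H:3](C(=O)C(F)(F)F)[CH2:7]2`. As drawn, from left to right, this step is a Diels-Alder reaction. Two bonds form, C6-C7 and C9-C3. In the product, C4-C1 rises to a double bond, while C6-C4, C1-C9 and C7-C3 each drop to a single bond.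

The saddle point and the minima on both sides were optimised at B3LYP-D3(BJ)/def2-SVP in gas phase. At the saddle point the reacting atoms form a ring of six atoms. The shape is endo, with trifluoroacetyl as the reference group, and s-cis. How high is the barrier on these structures? How far does the number differ from one level to another? Barriers are counted from the separated molecules; unless something else is named they are given in electronic energy, in the gas phase, at B3LYP-D3(BJ)/def2-SVP.

The first single point keeps the basis set of the optimisation. Going from B3LYP-D3(BJ)/def2-SVP to B3LYP/def2-SVP//B3LYP-D3(BJ)/def2-SVP, in electronic energy in the gas phase, raises the barrier, counted from the separated molecules, by 10.7 kcal/mol. Two further single points share a functional and differ in basis set. Going from B3LYP-D3(BJ)/def2-SVP to PBE0-D3(BJ)/def2-SVP//B3LYP-D3(BJ)/def2-SVP, in electronic energy in the gas phase, lowers the barrier, counted from the separated molecules, by 2.4 kcal/mol. For the second of this pair, going from B3LYP-D3(BJ)/def2-SVP to PBE0-D3(BJ)/def2-TZVP//B3LYP-D3(BJ)/def2-SVP, in electronic energy in the gas phase, moves the barrier, counted from the separated molecules, by 0.8 kcal/mol, which counts as about the same. Two more levels close the series, one in each basis set. Going from B3LYP-D3(BJ)/def2-SVP to ωB97X-D/def2-SVP//B3LYP-D3(BJ)/def2-SVP, in electronic energy in the gas phase, raises the barrier, counted from the separated molecules, by 3.3 kcal/mol. For the remaining level, going from B3LYP-D3(BJ)/def2-SVP to ωB97M-V/def2-TZVP//B3LYP-D3(BJ)/def2-SVP, in electronic energy in the gas phase, raises the barrier, counted from the separated molecules, by 5.6 kcal/mol.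

The barriers themselves come in the same order. The level of the optimisation has a barrier of 3.8 kcal/mol at B3LYP-D3(BJ)/def2-SVP in the gas phase, in electronic energy, above the separated molecules. The first single point comes to a barrier of 14.5 kcal/mol at B3LYP/def2-SVP//B3LYP-D3(BJ)/def2-SVP in the gas phase, in electronic energy, above the separated molecules. The next one has a barrier of 1.4 kcal/mol at PBE0-D3(BJ)/def2-SVP//B3LYP-D3(BJ)/def2-SVP in the gas phase, in electronic energy, above the separated molecules. The same saddle point has a barrier of 9.4 kcal/mol at PBE0-D3(BJ)/def2-SVP//B3LYP-D3(BJ)/def2-SVP in the gas phase, in electronic energy, above the complex of the two partners. One caution: in a basis of this size each partner borrows the other's basis functions once the two are close, which lowers the complex and the transition state by a few kcal/mol against the separated molecules (basis-set superposition). The following single point changes the basis set alone. Its result is a barrier of 4.6 kcal/mol at PBE0-D3(BJ)/def2-TZVP//B3LYP-D3(BJ)/def2-SVP in the gas phase, in electronic energy, above the separated molecules. The closing pair opens with a barrier of 7.1 kcal/mol at ωB97X-D/def2-SVP//B3LYP-D3(BJ)/def2-SVP in the gas phase, in electronic energy, above the separated molecules. The series ends with a barrier of 9.4 kcal/mol at ωB97M-V/def2-TZVP//B3LYP-D3(BJ)/def2-SVP in the gas phase, in electronic energy, above the separated molecules.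

What remains is the energy of the step from end to end, taken between the minima in the same order of levels. The level of the optimisation has a reaction energy of -11.0 kcal/mol at B3LYP-D3(BJ)/def2-SVP in the gas phase, in electronic energy, between the separate, relaxed molecules of the two sides. The first single point comes to a reaction energy of -0.5 kcal/mol at B3LYP/def2-SVP//B3LYP-D3(BJ)/def2-SVP in the gas phase, in electronic energy, between the separate, relaxed molecules of the two sides. The pair that shares a functional has a reaction energy of -19.4 kcal/mol at PBE0-D3(BJ)/def2-SVP//B3LYP-D3(BJ)/def2-SVP in the gas phase, in electronic energy, between the separate, relaxed molecules of the two sides and a reaction energy of -14.8 kcal/mol at PBE0-D3(BJ)/def2-TZVP//B3LYP-D3(BJ)/def2-SVP in the gas phase, in electronic energy, between the separate, relaxed molecules of the two sides. The closing pair has a reaction energy of -16.8 kcal/mol at ωB97X-D/def2-SVP//B3LYP-D3(BJ)/def2-SVP in the gas phase, in electronic energy, between the separate, relaxed molecules of the two sides and a reaction energy of -15.0 kcal/mol at ωB97M-V/def2-TZVP//B3LYP-D3(BJ)/def2-SVP in the gas phase, in electronic energy, between the separate, relaxed molecules of the two sides.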